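Bonds to make and break, as labelled in `[BH3-:3][NH3+:9].c1ccc(/[CH:5]=[N:2]/c2ncco2)cc1>>[BH2:3][NH2:9].c1ccc([CH2:5][NH:2]c2ncco2)cc1`: H9-N2 and H3-C5 form, H9-N9 and B3-H3 break. As drawn, from left to right, this step is a transfer of two hydrogens from an amine borane to an imine.

Start with what each molecule carries. The amine borane `[BH3-:3][NH3+:9]` is just one boron joined to one nitrogen by B3-N9, drawn with a formal minus charge on B3 and a formal plus charge on N9. B3 carries three hydrogens, H3 among them; N9 carries three, H9 among them. Nothing else is attached to either atom.

The imine `[CH:5](=[N:2]\c1ncco1)/c1ccccc1` has its double bond between C5 and N2. C5 carries one hydrogen and a phenyl ring. N2 carries no hydrogen; its other substituent is an oxazole ring, a five-membered ring with one oxygen and one nitrogen, joined to N2 through the ring carbon lying between those two heteroatoms. As drawn, the phenyl ring and the oxazole ring stand on opposite sides of the double bond.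

Keep the traffic straight: H3 goes from B3 to C5, and H9 goes from N9 to N2. C5-N2 drops to a single bond. In `c1ccc([CH2:5][NH:2]c2ncco2)cc1`, C5 now bears the former H3 beside its own hydrogen, and N2 now bears the former H9; both rings are unchanged as drawn. In `[BH2:3][NH2:9]`, B3 and N9 each bear two hydrogens and the formal charges are gone. B3-N9 is drawn single on both sides.

Electronic energies in the gas phase, barriers from the separated molecules; both levels on geometries from B3LYP-D3(BJ)/def2-SVP. At B3LYP/def2-SVP this step's barrier is 10.5 kcal/mol, at B3LYP-D3(BJ)/def2-SVP 3.3 kcal/mol: a move by -7.2 kcal/mol. The 52 steps of its class computed alike show -7.4 kcal/mol in the median for that change, eight of ten between -8.0 kcal/mol and -6.5 kcal/mol: this step lies inside that span. Add the class's median to a barrier at B3LYP/def2-SVP: in eight of ten or more of these steps the sum lay within 0.9 kcal/mol of the barrier at B3LYP-D3(BJ)/def2-SVP; on a next step of the class allow for as much. This step's own sum, 3.1 kcal/mol, misses its barrier at B3LYP-D3(BJ)/def2-SVP by 0.2 kcal/mol: within the allowance; taken as it is, the barrier at B3LYP/def2-SVP misses that at B3LYP-D3(BJ)/def2-SVP by 7.2 kcal/mol; this step is one of the 52 steps counted.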